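Which bonds have to break here, and which have to be made? You read that off the step as drawn, `CC(=O)c1ccc([C@H:7]2[CH2:8][C:3](=O)[N:9]2C)cc1>>CC(=O)c1ccc([CH:7]=[CH2:8])cc1.C[N:9]=[C:3]=O`.

The step drawn here, read from left to right, is a [2+2] cycloreversion of a beta-lactam to an alkene and an isocyanate.

Two bonds have to go: C8-C3 breaks and C7-N9 breaks. And what is new on the right? No two atoms are joined there that were apart on the left. What you find is a change in the other two bonds of the ring: C8-C7 rises to a double bond, and N9-C3 rises to a double bond.

What do you have on each side? On the left stands one molecule, `CC(=O)c1ccc([C@H]2CC(=O)N2C)cc1`, whose lactam ring has four members. On the right stand two molecules: `C=Cc1ccc(C(C)=O)cc1`, an aryl alkene, and `CN=C=O`, methyl isocyanate.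

Now take the reacting atoms one at a time. What sits on C7? It bears a hydrogen and a benzene ring, and that ring carries an acetyl group para to C7. You will also see that C7 is drawn as a stereocentre in the lactam, while in the alkene it is a trigonal carbon. C8 is a methylene group in the lactam and the methylene end of the alkene. C3 is the carbonyl carbon of the lactam, and in the isocyanate it stands between N9 and the oxygen. N9 bears a methyl group.

The two reaction energies told here are taken between the separate, relaxed molecules of the two sides, as the product side's energy less the reactant side's; in this class one molecule becomes two; a single level serves throughout, B3LYP-D3(BJ)/def2-SVP in the gas phase, for geometries and harmonic frequencies too; 298.15 K, every species an ideal gas at 1 atm. The correction of this step is -17.1 kcal/mol: its reaction energy is 17.4 kcal/mol in electronic energy and 0.3 kcal/mol in free energy. The entropy term alone comes to -14.6 kcal/mol: two molecules move and turn freely where one did, and what was vibration is now free motion; the rest of the correction, -2.5 kcal/mol, is zero-point energy and thermal enthalpy. Whatever the class, over 8,144 computed steps in which one molecule becomes two, the largest with 24 non-hydrogen atoms, the median correction is -15.1 kcal/mol, four in five from -17.1 kcal/mol to -13.3 kcal/mol; so a step of no known class is estimated by its electronic reaction energy less 15.1 kcal/mol, with 2.0 kcal/mol as the margin. The margin is too narrow for some kinds of splitting, though, which take off about 18 kcal/mol. Among 46 counted steps of this class the median correction is -16.8 kcal/mol; -17.9 kcal/mol to -16.2 kcal/mol holds four in five; the step told here stands inside that range. The finer rule puts the reaction energy in free energy of a further step of the class at its electronic reaction energy less 16.8 kcal/mol, margin 1.1 kcal/mol (how far that range reaches from its median); the margins told here describe the correction's spread, not the reaction energy's accuracy. The coarser rule, worked on this step, gives 2.3 kcal/mol where the calculation has 0.3 kcal/mol: 2.0 kcal/mol apart, inside the coarser rule's margin of 2.0 kcal/mol. The class's rule, worked likewise: 17.4 kcal/mol less 16.8 kcal/mol gives 0.6 kcal/mol, 0.3 kcal/mol from the computed 0.3 kcal/mol, inside the class's margin of 1.1 kcal/mol; the nearer estimate is the class's.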